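Question: for the ring opening `CC[C:2]12[NH:7][C:8]1(N)[CH:9]2C>>[H]/[N:7]=[C:2](CC)/[C:8](N)=[CH:9]\C`, how high is the barrier, and how does the number move when the level of theory is changed while the geometries are kept?

Answer. Two bonds have to break, C2-C9 and C8-N7. No bond between previously unbonded atoms is made. In return, C8-C9 rises to a double bond and C2-N7 rises to a double bond. The reactant `CC[C:2]12[NH:7][C:8]1(N)[CH:9]2C` is drawn as two fused three-membered rings that share the bond between C2 and C8. One ring holds N7, the other holds C9. C2 carries an ethyl group, C8 an amino group and C9 a methyl group. The shared bond stays single on both sides of the arrow, and it becomes the link between the imine and the alkene of the open-chain product `[H]/[N:7]=[C:2](CC)/[C:8](N)=[CH:9]\C`. At the saddle point the reacting atoms C2, N7, C8 and C9 form a ring of four atoms.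

The saddle point and the minima on both sides of it were optimised at B3LYP-D3(BJ)/def2-SVP; every other level enters as a single point on those structures. As a convention for what comes next, energies are given in electronic energy at B3LYP-D3(BJ)/def2-SVP in the gas phase, unless something else is named, and a barrier is counted from the minimum at the reactant end of the path.

How high is the climb from the bicycle to the saddle point, and what does each of the other levels make of it? With the saddle point and the minima on both sides kept as optimised at B3LYP-D3(BJ)/def2-SVP, the barrier in electronic energy above the minimum at the reactant end of the path in the gas phase comes to 33.0 kcal/mol at B3LYP-D3(BJ)/def2-SVP, 33.7 kcal/mol at B3LYP/def2-SVP and 37.8 kcal/mol at ωB97M-V/def2-TZVP.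

What does the reaction give back at the same levels? At the level of the geometry the calculation finds a -38.6 kcal/mol reaction energy in electronic energy between the minima at the two ends of the path at B3LYP-D3(BJ)/def2-SVP in the gas phase. Leaving the dispersion term away yields a -36.8 kcal/mol reaction energy in electronic energy between the minima at the two ends of the path at B3LYP/def2-SVP//B3LYP-D3(BJ)/def2-SVP in the gas phase. The third level returns a -35.4 kcal/mol reaction energy in electronic energy between the minima at the two ends of the path at ωB97M-V/def2-TZVP//B3LYP-D3(BJ)/def2-SVP in the gas phase.

How do the barriers stand against the one at the geometry's own level? For the dispersion term, at B3LYP-D3(BJ)/def2-SVP, in electronic energy, the D3(BJ) dispersion term moves the barrier, counted from the minimum at the reactant end of the path, by 0.7 kcal/mol, which counts as about the same. For the remaining level, in electronic energy in the gas phase, the change from B3LYP-D3(BJ)/def2-SVP to ωB97M-V/def2-TZVP//B3LYP-D3(BJ)/def2-SVP raises the barrier, counted from the minimum at the reactant end of the path, by 4.7 kcal/mol.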